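The bonds to be made and broken can be read from the labels of this reaction: `C[N+:1](C)([O-:5])[CH2:2]/[CH:7]=[CH:3]/c1ccc(F)cc1>>C[N:1](C)[O:5][C@H:3](c1ccc(F)cc1)[CH:7]=[CH2:2]`. C3-O5 is the new bond, and C2-N1 breaks. That makes one bond formed and one broken. Two further bonds change their order: C7-C2 rises to a double bond, and C3-C7 drops to a single bond.

What holds these atoms in the reactant? N1 has four bonds, to two methyl groups, to O5 and to C2, and it bears a formal positive charge. O5 is bonded to N1 alone and bears a formal negative charge. C2 is a methylene group between N1 and C7. C7 and C3 share the double bond, drawn trans, and C3 carries the fluorophenyl group.

Where do the two atoms of the new bond stand? Read along the chain from O5: N1, C2, C7, C3. Four bonds lie between O5 and C3, and these two atoms are the ends of the chain. The oxygen is therefore delivered to C3, at the other end of the three-carbon unit, and C2, the carbon that N1 lets go, gets no bond to O5.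

What does the product look like? N1 keeps its two methyl groups and its bond to O5, and O5 has C3 as its second neighbour. C3 holds O5, the fluorophenyl group, C7 and one hydrogen. These are four different groups, and the product is drawn with one configuration at this new stereocentre. C7 and C2 make up a terminal vinyl group. Neither N1 nor O5 bears a formal charge in the product.

Does anything else move? No hydrogen does: C2 keeps two, and C7 and C3 keep one each. The bond from C3 to the fluorophenyl group stays in place.

All four bond changes belong to this one step, which passes over one saddle point. How high is it?

Energies are electronic, at B3LYP-D3(BJ)/def2-SVP; the barrier is counted from the minimum at the reactant end of the path; each number in a solvent rests on single points at the gas-phase geometries and is set against the gas phase; 0.5 kcal/mol or less counts as about the same.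

For this step the calculation finds a barrier of 9.4 kcal/mol in the gas phase.

Acetonitrile raises the barrier by 4.8 kcal/mol in the conductor-like model and raises it by 3.8 kcal/mol in SMD.

Toluene raises the barrier by 2.6 kcal/mol in the conductor-like model and raises it by 1.9 kcal/mol in SMD.

In the conductor-like model the barrier comes out 2.2 kcal/mol higher in acetonitrile than in toluene.

Charges are IAO charges.

The labelled atoms as drawn are N1, C2, C7, C3 and O5, and the bonds that change at them are C3-O5, which forms, C2-N1, which breaks, C7-C2, which rises to a double bond, and C3-C7, which drops to a single bond.

The labelled atoms bear 0.35 e less charge, whatever its sign, at the transition state than at the reactant end of the path.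

Of every 100 steps computed alike whose labelled atoms bear over 0.10 e less charge, signs aside, at the transition state, acetonitrile in the conductor-like model lowers the barrier in 31, leaves it about the same in 36 and raises it in 33: this step is one of the 33 with the higher barrier; in SMD acetonitrile raises this step's barrier. For steps of this kind the more reliable ωB97M-V/def2-TZVP puts the gas-phase barrier about 11 kcal/mol higher than B3LYP-D3(BJ)/def2-SVP does, which would make it about 20 kcal/mol for this step.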